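In `N#Cc1ccc([N:7]=[N+:6]=[N-:1])cc1.C1C[CH:9]=[CH:3]O1>>N#Cc1ccc([N:7]2[N:6]=[N:1][C@H:3]3OCC[C@@H:9]23)cc1`, two new bonds have to be made: N7-C9 and N1-C3. N7 is the azide nitrogen that carries the benzene ring with its cyano group, and N1 is the terminal azide nitrogen. C3 is the alkene carbon bonded to the ring oxygen, and C9 is its alkene partner. In the same step, N7-N6 drops to a single bond and C9-C3 drops to a single bond. N7, N6, N1, C3 and C9 make up a new five-membered ring in the product. The step drawn here, read from left to right, is a 1,3-dipolar cycloaddition of an azide to an alkene.

How high is the barrier at the saddle point between these structures, and what becomes of that number when the kind of energy, the level of theory or the medium changes? Unless something else is named, an energy here is an electronic energy at ωB97M-V/def2-TZVP on geometries from B3LYP-D3(BJ)/def2-SVP in the gas phase and a barrier is counted from the separated molecules. The starting value for the saddle point is a 19.6 kcal/mol barrier above the separated molecules, in electronic energy at ωB97M-V/def2-TZVP//B3LYP-D3(BJ)/def2-SVP in the gas phase.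

Zero-point energy is the vibrational energy that a molecule retains even in its lowest vibrational state. With this term, the calculation has a 20.6 kcal/mol barrier above the separated molecules, in electronic energy with zero-point energy at ωB97M-V/def2-TZVP//B3LYP-D3(BJ)/def2-SVP in the gas phase. Enthalpy comes next, with a 20.0 kcal/mol barrier above the separated molecules, in enthalpy at ωB97M-V/def2-TZVP//B3LYP-D3(BJ)/def2-SVP in the gas phase. The step to free energy brings a 33.6 kcal/mol barrier above the separated molecules, in free energy (harmonic, 1 atm) at ωB97M-V/def2-TZVP//B3LYP-D3(BJ)/def2-SVP in the gas phase. A separate treatment of the low modes gives a 34.4 kcal/mol barrier above the separated molecules, in free energy (low modes after Grimme, 1 atm) at ωB97M-V/def2-TZVP//B3LYP-D3(BJ)/def2-SVP in the gas phase. With the standard state changed, the harmonic treatment yields a 31.7 kcal/mol barrier above the separated molecules, in free energy (harmonic, 1 M) at ωB97M-V/def2-TZVP//B3LYP-D3(BJ)/def2-SVP in the gas phase. The same standard state with the other treatment of the low modes yields a 32.5 kcal/mol barrier above the separated molecules, in free energy (low modes after Grimme, 1 M) at ωB97M-V/def2-TZVP//B3LYP-D3(BJ)/def2-SVP in the gas phase.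

What does the level of theory do to the electronic barrier when the geometries stay the same? One set of structures, the saddle point and the minima on both sides as optimised at B3LYP-D3(BJ)/def2-SVP, gives a barrier in electronic energy above the separated molecules in the gas phase of 12.8 kcal/mol at B3LYP-D3(BJ)/def2-SVP, 16.7 kcal/mol at M06-2X/6-31G(d), 22.1 kcal/mol at M06-2X/def2-TZVP, 18.1 kcal/mol at ωB97X-D/6-311+G(d,p) and 19.6 kcal/mol at ωB97M-V/def2-TZVP. Each level can also be set against the level of the geometries. In electronic energy in the gas phase, the change from B3LYP-D3(BJ)/def2-SVP to M06-2X/6-31G(d)//B3LYP-D3(BJ)/def2-SVP raises the barrier, counted from the separated molecules, by 3.9 kcal/mol. In electronic energy in the gas phase, the change from B3LYP-D3(BJ)/def2-SVP to M06-2X/def2-TZVP//B3LYP-D3(BJ)/def2-SVP raises the barrier, counted from the separated molecules, by 9.3 kcal/mol. In electronic energy in the gas phase, the change from B3LYP-D3(BJ)/def2-SVP to ωB97X-D/6-311+G(d,p)//B3LYP-D3(BJ)/def2-SVP raises the barrier, counted from the separated molecules, by 5.3 kcal/mol.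

How far does the surrounding medium move the number? The barrier, counted from the separated molecules, moves by 0.1 kcal/mol on the way from the gas phase into a conductor-like polarizable continuum model of acetonitrile, at B3LYP-D3(BJ)/def2-SVP, in electronic energy: the two values count as about the same. Next, the barrier, counted from the separated molecules, falls by 1.2 kcal/mol on the way from the gas phase into the SMD (solvation model based on density) continuum model of acetonitrile, at B3LYP-D3(BJ)/def2-SVP, in electronic energy. The other medium comes last. The barrier, counted from the separated molecules, moves by 0.1 kcal/mol on the way from the gas phase into a conductor-like polarizable continuum model of toluene, at B3LYP-D3(BJ)/def2-SVP, in electronic energy: the two values count as about the same. Next, the barrier, counted from the separated molecules, moves by 0.8 kcal/mol on the way from the gas phase into the SMD (solvation model based on density) continuum model of toluene, at B3LYP-D3(BJ)/def2-SVP, in electronic energy: the two values count as about the same.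

Where does the step lead? The path ends with a reaction energy that comes to -23.7 kcal/mol between the minima at the two ends of the path, in electronic energy at B3LYP-D3(BJ)/def2-SVP in the gas phase. The calculation also has a reaction energy that comes to -28.4 kcal/mol between the minima at the two ends of the path, in electronic energy at ωB97M-V/def2-TZVP//B3LYP-D3(BJ)/def2-SVP in the gas phase.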